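I read the drawing: `C(OC[C:9]#[CH:4])CC1CCN(C2CCN(S(=O)(=O)c3ccccc3)CC2)CC1.Fc1ccc(cc1)C[N:6]=[N+:8]=[N-:1]>>c1(ccc(F)cc1)C[n:6]1[n:8][n:1][c:9]([cH:4]1)COCCC1CCN(CC1)C1CCN(CC1)S(=O)(=O)c1ccccc1`.

In the substrate, C4 carries one hydrogen and is bonded to C9. C9 carries a methylene group, and that methylene is bonded to the ether oxygen. Behind the oxygen I see a two-carbon chain, two six-membered rings that each hold a nitrogen, and a phenylsulfonyl group. None of these is bonded to C4 or C9. In the fluorobenzyl azide, N6 carries the benzylic methylene, and the fluorine stands para to it on the benzene ring. N8 is the central nitrogen, with a formal plus charge. N1 is the terminal nitrogen, with a formal minus charge, and it carries no substituent.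

In kind, the step is a cycloaddition of an azide to a terminal alkyne that gives the 1,4-triazole.

C4-N6 forms. C9-N1 forms. In the product, N6 and its fluorobenzyl group are bonded to C4, the carbon with the hydrogen. N1 is bonded to C9, the carbon with the ether side chain. That is my reading of the drawing, and I move on. The source of the structures and energies is a neural network potential, OrbMol v2. The potential was built to copy ωB97M-V/def2-TZVPD. Energies and geometries both include a correction from a small network taught on similar steps at the potential's target DFT level.

Now the saddle point. How long are C4-N6 and C9-N1 there? The optimised structure has lengths of 2.12 Å for C4-N6 and 2.17 Å for C9-N1 at the saddle point.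

Distances alone leave me short of an answer, so I turn to bond orders. For these, Wiberg bond orders and charges come from GFN2-xTB. How much bond exists between the two partners? I find C4-N6 with a bond order of 0.26 in the transition state and C9-N1 with a bond order of 0.25.

Next, the bonds inside each partner. As drawn, C4-C9 is a triple bond, and N6-N8 and N8-N1 are double bonds. What do they look like at the transition state? I read C4-C9 with a bond order of 2.59, N6-N8 with a bond order of 1.47 and N8-N1 with a bond order of 2.10.

How long are the two new bonds in the product? I note C4-N6 measuring 1.35 Å in the path's last minimum and C9-N1 at 1.36 Å in the path's last minimum.

Now the energy. For the numbers that come, gas-phase electronic energy is meant, measured from the two partners' complex.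

How large is the barrier? The computation gives an activation barrier of 25.9 kcal/mol. Only one starting arrangement and conformer of the partners was followed.

And the product side? I write down an energy of reaction of -69.6 kcal/mol between the minima at either end.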